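`Fc1cc(F)cc([C:7]2=[CH:6][CH2:5][C:9](=[O:2])[CH2:1]2)c1`

Look at the drawn ring first. You have five ring atoms: C7, C6, C5, C9 and C1. C9 is the ketone carbon, double-bonded to O2, and it sits between two methylene groups, C1 and C5. C7 carries the difluorophenyl group, and C6 is its partner in the ring's double bond.

What has to happen? C5-C9 breaks and C1-C9 breaks, so C9 leaves with O2 as carbon monoxide, `[C-]#[O+]`. C5-C6 rises to a double bond, C7-C1 rises to a double bond, C9-O2 rises to a triple bond, and C6-C7 drops to a single bond. What remains is the diene `C=CC(=C)c1cc(F)cc(F)c1`.

How high is the saddle point of this step? And when somebody quotes "the barrier", which kind of energy do they mean, and counted from where? Let us fix the convention. The level is ωB97M-V/def2-TZVP//B3LYP-D3(BJ)/def2-SVP in the gas phase and the energies are given in electronic energy, unless something else is named; a barrier is counted from the reactant at its lowest located minimum.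

Which number do you write down to begin with? The bare one: the loss of carbon monoxide has a 56.1 kcal/mol barrier in electronic energy above the reactant at its lowest located minimum at ωB97M-V/def2-TZVP//B3LYP-D3(BJ)/def2-SVP in the gas phase.

Now bring in the vibrations. With the zero-point term, the step has a 53.7 kcal/mol barrier in electronic energy with zero-point energy above the reactant at its lowest located minimum at ωB97M-V/def2-TZVP//B3LYP-D3(BJ)/def2-SVP in the gas phase. Put as a shift, going from electronic energy to electronic energy with zero-point energy at B3LYP-D3(BJ)/def2-SVP in the gas phase lowers the barrier, counted from the reactant at its lowest located minimum, by 2.4 kcal/mol. What about enthalpy? Here the calculation has a 54.0 kcal/mol barrier in enthalpy above the reactant at its lowest located minimum at ωB97M-V/def2-TZVP//B3LYP-D3(BJ)/def2-SVP in the gas phase.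

The free energy of activation is the difference in free energy between the saddle point and the reactant, the quantity that enters the rate of a step. For this step you find a 53.5 kcal/mol barrier in free energy (harmonic, 1 atm) above the reactant at its lowest located minimum at ωB97M-V/def2-TZVP//B3LYP-D3(BJ)/def2-SVP in the gas phase. As a shift, going from electronic energy to free energy (harmonic, 1 atm) at B3LYP-D3(BJ)/def2-SVP in the gas phase lowers the barrier, counted from the reactant at its lowest located minimum, by 2.6 kcal/mol.

Two choices remain inside the free energy. What if you treat the low modes after Grimme? You arrive at a 53.5 kcal/mol barrier in free energy (low modes after Grimme, 1 atm) above the reactant at its lowest located minimum at ωB97M-V/def2-TZVP//B3LYP-D3(BJ)/def2-SVP in the gas phase. And the standard state? Switching it gives a 53.5 kcal/mol barrier in free energy (harmonic, 1 M) above the reactant at its lowest located minimum at ωB97M-V/def2-TZVP//B3LYP-D3(BJ)/def2-SVP in the gas phase. Make both choices and you have a 53.5 kcal/mol barrier in free energy (low modes after Grimme, 1 M) above the reactant at its lowest located minimum at ωB97M-V/def2-TZVP//B3LYP-D3(BJ)/def2-SVP in the gas phase.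

Now the zero. From where do you count? This step starts from one molecule, so there are two partners to speak of only on the product side. Every figure so far started from the reactant at its lowest located minimum. The path has a reactant end of its own, and the minimum there is a second starting point. In electronic energy, the step then has a 56.1 kcal/mol barrier in electronic energy above the minimum at the reactant end of the path at ωB97M-V/def2-TZVP//B3LYP-D3(BJ)/def2-SVP in the gas phase.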